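Start with the ring of atoms in which the bonds change at the transition state; the reaction as drawn gives its members: `FC(F)(F)O/[CH:9]=[CH:4]\[CH2:7][O:6][CH:1]=[CH2:3]>>FC(F)(F)O[C@@H:9]([CH2:3][CH:1]=[O:6])[CH:4]=[CH2:7]`. The reactant `[CH2:3]=[CH:1][O:6][CH2:7]/[CH:4]=[CH:9]\OC(F)(F)F` is an open chain, and it pays to walk along it atom by atom: C3, C1, O6, C7, C4, C9. C3 and C1 make up the vinyl group on the ether oxygen O6, with C3 as the methylene end. On the other side of O6 stands the methylene carbon C7. C4 and C9 are the two carbons of the other double bond, and C9 carries the trifluoromethoxy group. As drawn, C7 and the oxygen on C9 stand on the same side of that double bond.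

The two ends of the chain, C3 and C9, are the carbons that have to meet. The product `[CH2:7]=[CH:4][C@H:9]([CH2:3][CH:1]=[O:6])OC(F)(F)F` has them joined, which makes this a Claisen rearrangement: nothing enters or leaves, and an allyl vinyl ether turns into an unsaturated aldehyde. Now go through it bond by bond. C3-C9 forms and O6-C7 breaks. On the oxygen side, C1-O6 rises to a double bond, which gives the aldehyde group, and C3-C1 drops to a single bond. On the other side, C7-C4 rises to a double bond and C4-C9 drops to a single bond, which leaves a vinyl group on C9 with C7 as its methylene end. Two double bonds go in and two double bonds come out, in different places. At the transition state the six atoms C3, C1, O6, C7, C4 and C9 form a ring, and that ring is a chair. C9 comes out bearing four different groups: a hydrogen, the trifluoromethoxy group, the vinyl group and the C3 methylene that leads to the aldehyde.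

Each number in a solvent rests on single points at the gas-phase geometries, in electronic energy at B3LYP-D3(BJ)/def2-SVP, and is set against the gas phase; the barrier is counted from the minimum at the reactant end of the path; up to 0.5 kcal/mol counts as about the same. For this rearrangement the calculation finds a barrier of 27.3 kcal/mol in the gas phase. In the conductor-like model acetonitrile lowers the barrier by 0.6 kcal/mol and toluene lowers it by 0.3 kcal/mol: the second counts as about the same as in the gas phase. In SMD acetonitrile lowers the barrier by 0.8 kcal/mol and toluene lowers it by 0.7 kcal/mol. The conductor-like model and SMD lie within 0.5 kcal/mol of each other in the barrier, for each solvent. The charges are IAO charges. The labelled atoms as drawn are C1, C3, C4, C7, C9 and O6, and at them C3-C9 forms, O6-C7 breaks, C1-O6 and C7-C4 rise to double bonds, and C3-C1 and C4-C9 drop to single bonds. Signs aside, the labelled atoms bear 0.29 e more charge at the transition state than at the reactant end of the path. In every 100 steps computed alike whose labelled atoms bear over 0.10 e more charge, signs aside, at the transition state, acetonitrile in the conductor-like model lowers the barrier in 64, raises it in 16 and leaves it about the same in 20: this step belongs to the 64 with the lower barrier; in SMD acetonitrile lowers this step's barrier.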